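`COC(=O)[C:3]#[N+:4][O-:7].C/[CH:2]=[N:9]/C`

Let us start at the board with a ring of five atoms: at the saddle point, C3, N4, O7, C2 and N9 are the reacting atoms, and they form that ring. Here is the reaction as drawn: `COC(=O)[C:3]#[N+:4][O-:7].C/[CH:2]=[N:9]/C>>COC(=O)[C:3]1=[N:4][O:7][C@@H:2](C)[N:9]1C`.

On the left stand two separate molecules. In one, C3 carries the ester group and is triply bonded to N4, which bears a formal positive charge, and O7, with a formal negative charge, is bonded to N4. In the other, C2 carries a methyl group and is doubly bonded to N9, which carries a methyl group of its own. Across the arrow, two bonds form, C3-N9 and O7-C2. N9-C2 drops to a single bond, and C3-N4 is drawn as a double bond on the right. The formal charges are gone from the drawing. As drawn, from left to right, this step is a 1,3-dipolar cycloaddition of a nitrile oxide to an imine.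

We stay with this one saddle point and ask two things. How high does it stand above the separated molecules? And how far does that number differ from level to level?

The saddle point and the minima on both sides are optimised at B3LYP-D3(BJ)/def2-SVP, in gas phase. Unless something else is named, barriers are counted from the separated molecules and given in electronic energy, in the gas phase, at B3LYP-D3(BJ)/def2-SVP. The other two levels, M06-2X/6-311+G(d,p) and ωB97X-D/def2-TZVP, are single points on those same structures.

We take the shifts in that order, one level at a time. From B3LYP-D3(BJ)/def2-SVP to M06-2X/6-311+G(d,p)//B3LYP-D3(BJ)/def2-SVP the barrier, counted from the separated molecules, rises by 3.3 kcal/mol; both barriers are in electronic energy in the gas phase. Now the remaining level on the board. From B3LYP-D3(BJ)/def2-SVP to ωB97X-D/def2-TZVP//B3LYP-D3(BJ)/def2-SVP the barrier, counted from the separated molecules, rises by 6.5 kcal/mol; both barriers are in electronic energy in the gas phase.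

With both shifts written down, we can put the barriers themselves beneath them, level by level. One set of structures, the saddle point and the minima on both sides as optimised at B3LYP-D3(BJ)/def2-SVP, gives a barrier in electronic energy above the separated molecules in the gas phase of 4.5 kcal/mol at B3LYP-D3(BJ)/def2-SVP, 7.8 kcal/mol at M06-2X/6-311+G(d,p) and 11.0 kcal/mol at ωB97X-D/def2-TZVP.

And what separates the two sides of the arrow? The calculation has a reaction energy that comes to -42.7 kcal/mol in electronic energy between the separate, relaxed molecules of the two sides at B3LYP-D3(BJ)/def2-SVP in the gas phase. Beside it we write a reaction energy that comes to -47.7 kcal/mol in electronic energy between the separate, relaxed molecules of the two sides at M06-2X/6-311+G(d,p)//B3LYP-D3(BJ)/def2-SVP in the gas phase. Beneath those two stands a reaction energy that comes to -43.4 kcal/mol in electronic energy between the separate, relaxed molecules of the two sides at ωB97X-D/def2-TZVP//B3LYP-D3(BJ)/def2-SVP in the gas phase.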